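Student: What do the structures of this step show, and what should I allow for on a further step of its class?

Tutor: Start with the drawing, `C[Si](C)(C)C[C:4](=O)[O:3]/[CH:9]=[N:7]/C>>C[Si](C)(C)C[C:4](=O)[N:7](C)[CH:9]=[O:3]`.

As drawn, from left to right, this step is a Mumm rearrangement.

On the left, C4 is a carbonyl carbon. Beyond its doubly bonded oxygen it carries a methylene group, and that methylene bears a trimethylsilyl group. Its third partner is O3, a singly bonded oxygen that links it to C9. C9 carries one hydrogen and a double bond to N7, and N7 carries a methyl group. On the right stands a nitrogen with three single bonds: N7 holds its methyl group, the acyl group through C4, and a formyl group made up of C9, its hydrogen and O3. N7-C4 forms as the new bond on the product side, and O3-C4 breaks. C4 passes from O3 to N7. C9-O3 rises to a double bond, and C9-N7 drops to a single bond.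

Only the level of the energy changes: the geometries are those of B3LYP-D3(BJ)/def2-SVP; reaction energies are differences between the reactant and the product, each at its lowest located minimum; the comparison is of electronic energies in the gas phase.

The reaction energy of this step is -18.1 kcal/mol at B3LYP/def2-SVP, -20.5 kcal/mol at B3LYP-D3(BJ)/def2-SVP: the reaction energy shifts by -2.4 kcal/mol.

Within the class, over 147 counted steps, shifts run from -3.3 kcal/mol to -1.1 kcal/mol in eight cases of ten, with a median of -2.5 kcal/mol; among those counted, this step lies inside that span.

Given a further step of the class, its reaction energy at B3LYP/def2-SVP less 2.5 kcal/mol stands for the one at B3LYP-D3(BJ)/def2-SVP, allowing 1.4 kcal/mol (how far the span above reaches from its median); what the margin covers is the shift's spread among the counted steps, not the error of either level.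

For this step the rule yields -18.1 kcal/mol less 2.5 kcal/mol, that is -20.6 kcal/mol, against -20.5 kcal/mol at B3LYP-D3(BJ)/def2-SVP, a gap of 0.1 kcal/mol, inside the margin.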